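Here is the step on the board: `O=C[C:8]([C@H]1[C@@H](C=O)[C@@]2(OC2)CC[C@H]2[C@@H]1C2(C)C)=[CH2:1].C1[CH:3]CCCC1>>C([C:8]([C@@H]1[C@H]2C(C)(C)[C@H]2CC[C@]2([C@@H]1C=O)CO2)[CH2:1][CH:3]1CCCCC1)=O`. Begin with C8: it carries an aldehyde group, stands double-bonded to C1, and is joined to a ring carbon of the substrate. That ring carbon has a neighbour with a second aldehyde group. And C1? It carries two hydrogens and nothing else. Now look at the other partner. The cyclohexyl radical is a ring of six carbons. Its unpaired electron sits on C3, which bears one hydrogen and two ring neighbours.

What must change? C1-C3 forms. C1-C8 becomes a single bond. No bond breaks. In the product as drawn, the unpaired electron sits on C8, beside its aldehyde group. The step is an attack of a carbon radical at the methylene end of an alkene that bears a carbonyl group.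

Now you can put your questions. How far apart are C1 and C3 in the transition state? How much has the alkene bond stretched there? How high is the barrier, and where does the step come out?

Take the new bond. You find a C1-C3 distance of 2.41 Å in the transition structure and C1-C3 at 1.55 Å at the path's end. And the alkene bond? The optimised structures have C1-C8 of length 1.33 Å at the start of the path, C1-C8 at 1.35 Å at the saddle point and C1-C8 at 1.49 Å at the product end of the path.

Now for the energies. The neural network potential OrbMol v2 provided both geometries and energies. For all that comes next, barriers count from the complex of both partners, in gas-phase electronic energy. So how high is the climb? The step has a barrier of 4.5 kcal/mol. And where does it come out? For the step as drawn, the computation gives a reaction energy that comes to -31.4 kcal/mol between the minima at either end. Just one starting conformer and arrangement of the partners was followed. The potential was built to copy ωB97M-V/def2-TZVPD.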